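`O=[CH:2][O:5][CH2:3][C:4]#[N:8]`

Let us draw the ring first: at the saddle point the reacting atoms C2, O5, C3, C4 and N8 form a ring of five. We start from `O=[CH:2][O:5][CH2:3][C:4]#[N:8]`, a formyl group on O5, then the methylene carbon C3, then the cyano group with C4 and N8. On the right of the arrow we have `O=[CH:2][N+:8]#[C-:4]` and `[O:5]=[CH2:3]`.

Now we go round the ring and read off what the drawing demands. The nitrogen end of the cyano group reaches the formyl carbon, and C2-N8 forms. The formyl carbon gives up its ester oxygen, and C2-O5 breaks. The methylene carbon lets go of the cyano carbon, and C3-C4 breaks. O5-C3 rises to a double bond, and that fragment leaves as the second product. What remains carries the formyl group on N8, with a formal positive charge on N8 and a formal negative charge on C4.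

So one chain is cut into two molecules, two bonds break and one new bond forms. What do we want to know here? How high is the climb to this saddle point? And how much does that number move when we keep the structures and change only the level at which the energy is evaluated?

Before we write any energy on the board, we fix our convention: barriers are counted from the minimum at the reactant end of the path; unless something else is named they are given in electronic energy, in the gas phase, at B3LYP-D3(BJ)/def2-SVP. The saddle point and the minima on both sides were optimised at that level, and the other levels are single points on those structures.

For the climb itself, the calculation tells us that with the saddle point and the minima on both sides kept as optimised at B3LYP-D3(BJ)/def2-SVP, the barrier in electronic energy above the minimum at the reactant end of the path in the gas phase comes to 76.8 kcal/mol at B3LYP-D3(BJ)/def2-SVP, 77.6 kcal/mol at B3LYP/def2-SVP and 78.6 kcal/mol at ωB97M-V/def2-TZVP.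

Next we ask what lies at the other end of the path. At the geometry's own level the calculation gives a reaction energy in electronic energy between the minima at the two ends of the path at B3LYP-D3(BJ)/def2-SVP in the gas phase that comes to 42.2 kcal/mol. Next on the board comes a reaction energy in electronic energy between the minima at the two ends of the path at B3LYP/def2-SVP//B3LYP-D3(BJ)/def2-SVP in the gas phase that comes to 42.2 kcal/mol. The third entry is a reaction energy in electronic energy between the minima at the two ends of the path at ωB97M-V/def2-TZVP//B3LYP-D3(BJ)/def2-SVP in the gas phase that comes to 43.1 kcal/mol.

Now we set the barriers against the geometry's own level, in the same order. As the calculation has it, going from B3LYP-D3(BJ)/def2-SVP to B3LYP/def2-SVP//B3LYP-D3(BJ)/def2-SVP, in electronic energy in the gas phase, moves the barrier, counted from the minimum at the reactant end of the path, by 0.8 kcal/mol, which counts as about the same. For the remaining level the calculation finds that going from B3LYP-D3(BJ)/def2-SVP to ωB97M-V/def2-TZVP//B3LYP-D3(BJ)/def2-SVP, in electronic energy in the gas phase, raises the barrier, counted from the minimum at the reactant end of the path, by 1.8 kcal/mol.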